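How far along its path does the saddle point of this step lie, and where does that place it among steps of its kind?

Start with what the drawing itself offers: `O=C(C(F)(F)F)[C:3]#[N+:5][S-:4].C1C[C:2](=[O:7])CCO1>>O=C(C(F)(F)F)[C:3]1=[N:5][S:4][C:2]2(CCOCC2)[O:7]1`. The left-hand molecule is a nitrile sulfide, a chain of three reacting atoms: C3, N5 and S4. C3 carries a trifluoroacetyl group, which means that the atom next to C3 is a carbonyl carbon bearing a trifluoromethyl group. S4 stands at the open end of the chain and carries no further group. C3 is joined to N5 by a triple bond, N5 bears the formal positive charge, and S4 bears the formal negative charge.

The other molecule is a ketone. It is a six-membered ring of five carbons and one oxygen. Its carbonyl group consists of C2, double-bonded to O7. C2 bears two methylene groups, one on each side, and each of them leads through a further methylene group to the ring oxygen. No hydrogen stands on C2 or on C3.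

The step drawn here, read from left to right, is a 1,3-dipolar cycloaddition of a nitrile sulfide to a carbonyl group.

Now go through the changes atom by atom. Two bonds form. C3-O7 is a new bond from the carbon end of the chain to the ketone oxygen. S4-C2 is a new bond from the sulfur end of the chain to the ketone carbon. No bond breaks outright. C3-N5 drops to a double bond, and O7-C2 drops to a single bond. The formal charges on N5 and S4 are gone from the product as drawn.

The product holds a new five-membered ring. Going around it, its members are C3, N5, S4, C2 and O7. C2 is now a spiro centre, shared by the new ring and the ring of the ketone, and it bears O7, S4 and its two methylene groups. C3 keeps its trifluoroacetyl group and is bonded to O7 and N5. The carbonyl group of the trifluoroacetyl group is drawn the same on both sides of the arrow, and so is the ring oxygen of the ketone.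

How far a bond has come means the share that it has made of its change in Wiberg bond order between the path's two ends; energies are electronic, at B3LYP-D3(BJ)/def2-SVP, in the gas phase, counted from the complex of the two partners. The step has a barrier of 14.5 kcal/mol and a reaction energy of -23.3 kcal/mol. The saddle point in numbers: C3-O7 1.89 Å (bond order 0.35) and S4-C2 2.79 Å (bond order 0.23). On the mean the two forming bonds have come 29% of their way at the saddle point; the 56 steps of its class computed alike show a median of 32%, eight of ten between 29% and 34%: this step lies at the lower edge of that span, within a point of its end. Of these steps the half with a reaction energy of -23.5 kcal/mol or under has its saddle points at a median of 31%, the other half at 32%: within a point of each other: in this class the two halves do not part; this step is of the less downhill half. Three classes computed alike, in the order of their median reaction energies, each with that median and with the median of how far the bonds have come at its saddle points: a Diels-Alder reaction with an alkyne as the dienophile, 78 steps: -54.9 kcal/mol, 29%; this step's class, 56 steps: -23.5 kcal/mol, 32%; a loss of dinitrogen from a diazirine to a carbene, 54 steps: +2.2 kcal/mol, 37%. On a next step of this step's class allow for 3 points to either side of the class's median: eight of ten or more of its steps lie within that. With the geometries unchanged, a better level, ωB97M-V/def2-TZVP, gives this step a reaction energy of -34.6 kcal/mol. At ωB97M-V/def2-TZVP the median reaction energy for this step's class would be about -36 kcal/mol in place of -23.5 kcal/mol. At ωB97M-V/def2-TZVP the median reaction energy for the loss of dinitrogen from a diazirine to a carbene would be about -3 kcal/mol in place of +2.2 kcal/mol, so over half of the steps counted for it are downhill, not uphill.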